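The ring of atoms in which the bonds change can be read off the reaction as drawn: `Cl/[CH:5]=[CH:3]\[CH:2]=[CH2:7].COC(=O)[C:1](CO)=[CH2:9]>>COC(=O)[C@@:1]1(CO)[C@@H:5](Cl)[CH:3]=[CH:2][CH2:7][CH2:9]1`.

As drawn, from left to right, this step is a Diels-Alder reaction.

Which atoms make up that ring? At the saddle point six reacting atoms form it: C5, C3, C2 and C7 from one molecule, C9 and C1 from the other.

What does each molecule bring? The diene `[CH2:7]=[CH:2]/[CH:3]=[CH:5]\Cl` is a chain of four carbons with double bonds at C7-C2 and C3-C5; C7 is a methylene end, and C5 bears a chlorine atom. The dienophile `[CH2:9]=[C:1](CO)C(=O)OC` has its double bond at C9-C1, with C9 as a methylene end; C1 bears a methoxycarbonyl group and a hydroxymethyl group.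

Which bonds change? Two bonds form, C7-C9 and C5-C1. C7-C2 drops to a single bond, C3-C5 drops to a single bond, C9-C1 drops to a single bond, and C2-C3 rises to a double bond.

What is new in the product? The cyclohexene `COC(=O)[C@:1]1(CO)[CH2:9][CH2:7][CH:2]=[CH:3][C@@H:5]1Cl` has a quaternary carbon at C1, with four carbon neighbours, and C5 now bears chlorine, hydrogen, C1 and C3.

B3LYP-D3(BJ)/def2-SVP, gas phase, for energies, geometries and harmonic frequencies alike; in this class two molecules meet at the saddle point, and both barriers count from the separated molecules. This step's numbers are for its exo transition state.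

No vibration is ever at rest; what all of them keep at absolute zero is the zero-point energy, and its change enters the barrier.

In electronic energy the barrier is 14.8 kcal/mol, with zero-point energy 16.3 kcal/mol: this step's correction comes to +1.5 kcal/mol.

Counted over 3,922 of the class's steps, the correction has a median of +1.7 kcal/mol; the middle four fifths reach from +1.3 kcal/mol to +2.1 kcal/mol; the step told here lies inside that range.

For a further step of the class: its electronic barrier plus 1.7 kcal/mol, margin 0.4 kcal/mol: enough in at least four of five counted steps.

14.8 kcal/mol plus 1.7 kcal/mol makes 16.5 kcal/mol; computed: 16.3 kcal/mol; the gap, 0.2 kcal/mol, lies inside the margin. With the geometries unchanged, a better level, ωB97M-V/def2-TZVP, gives this step an electronic barrier of 24.8 kcal/mol.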